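`C[C@@H:4]1[CH2:5][C:9](c2c(F)c(F)c(F)c(F)c2F)=[N:2]1>>C/[CH:4]=[N:2]\[C:9](c1c(F)c(F)c(F)c(F)c1F)=[CH2:5]`

`C[C@H:4]1[CH2:5][C:9](c2ccc(C(F)(F)F)cc2)=[N:2]1>>C/[CH:4]=[N:2]\[C:9](c1ccc(C(F)(F)F)cc1)=[CH2:5]`

The pair shown is made of two reactions of a single class: each time, from left to right as drawn, a four-electron ring opening of a 1-azetine.

Both members have the same four reacting atoms, N2, C4, C5 and C9, and the same methyl group on C4. On the left-hand side of each reaction, these four atoms make up a four-membered ring: C9 is double-bonded to N2, N2 is joined to C4, C4 to the ring methylene carbon C5, and C5 back to C9. On the right-hand side of each reaction stands an open chain, with the methyl group at one end and C5 as a terminal methylene at the other.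

C5-C4 breaks, and the ring is gone with it. No pair of atoms that is apart on the left-hand side is newly linked on the right-hand side. N2-C4 rises to a double bond, C5-C9 rises to a double bond, and C9-N2 drops to a single bond.

The one change from member to member is the aryl group on C9. In the pentafluorophenyl member, five fluorine atoms occupy the open positions of the benzene ring. In the 4-(trifluoromethyl)phenyl member, that ring has four hydrogens and a trifluoromethyl group opposite its link to C9. On both sides of each reaction, the aryl group is bonded directly to C9, an atom whose bonds change. The fluorine atoms and the trifluoromethyl group lie further off, out on that ring.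

What is compared throughout is the electronic reaction energy in the gas phase; right-hand side less left-hand side, taken between the reactant and the product, each at its lowest located minimum: that is either member's reaction energy; the same structures, those optimised at B3LYP-D3(BJ)/def2-SVP, are used at both levels; a difference of 1.0 kcal/mol or less is too close to call; above that, the lower reaction energy is the more negative or less positive one.

The pentafluorophenyl member has a reaction energy of -1.8 kcal/mol at M06-2X/def2-TZVP, the 4-(trifluoromethyl)phenyl member one of -0.6 kcal/mol; the two differ by 1.2 kcal/mol, with the pentafluorophenyl member the lower.

At ωB97M-V/def2-TZVP the pentafluorophenyl member shows a reaction energy of -0.2 kcal/mol, the 4-(trifluoromethyl)phenyl member one of 1.2 kcal/mol; the two differ by 1.4 kcal/mol, with the pentafluorophenyl member the lower.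

The 4-(trifluoromethyl)phenyl member's reaction energy less the pentafluorophenyl member's equals the energy of an exchange on paper, in which the 4-(trifluoromethyl)phenyl member's reaction runs forwards and the pentafluorophenyl member's backwards.

Putting ωB97M-V/def2-TZVP in place of M06-2X/def2-TZVP shifts the pentafluorophenyl member's reaction energy by +1.6 kcal/mol and the 4-(trifluoromethyl)phenyl member's by +1.8 kcal/mol; the difference between the two changes by 0.2 kcal/mol, from +1.2 kcal/mol to +1.4 kcal/mol.

For 399 counted pairs from 336 reactions of the class, a pair's difference changes by a median of 0.2 kcal/mol, against 2.1 kcal/mol for a reaction energy alone, both as sizes; in eight pairs out of ten the change is 0.6 kcal/mol or less; of 296 pairs with a lower member at M06-2X/def2-TZVP, that member is still the lower at ωB97M-V/def2-TZVP in 273, the other one in none, and the call is too close in 23; this pair was itself counted for the class.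

On a further pair from this class, take the difference at ωB97M-V/def2-TZVP to be its value at M06-2X/def2-TZVP: within 0.6 kcal/mol of that value eight times out of ten; the ranking is kept in 273 of 296 ranked pairs; single reaction energies are shifted at least twice as much, 2.1 kcal/mol against 0.2 kcal/mol in the median; agreement between the two settings is counted; the accuracy of either level is a separate matter.

Held against that rule, this pair's difference changes by 0.2 kcal/mol, within the rule's 0.6 kcal/mol; at M06-2X/def2-TZVP as at ωB97M-V/def2-TZVP, the lower reaction energy belongs to the pentafluorophenyl member.

How often such an estimate holds was counted on some computed cases of the class; for further cases it may hold less often.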